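`CCC[n:2]1[n:5][n:1][c:3](C)[n:9]1`

What happens to the loss of dinitrogen from this five-membered ring when the group on N2 is changed from propyl to 2-chlorophenyl?

Start with the single change. The propyl member is `CCC[n:2]1[n:5][n:1][c:3](C)[n:9]1` and the 2-chlorophenyl member is `C[c:3]1[n:1][n:5][n:2](-c2ccccc2Cl)[n:9]1`. Both rings run N2, N5, N1, C3, N9 and back to N2, both carry a methyl group on C3, and the group on N2 is the one difference.

Now read the step off the drawings. C3-N1 breaks and N2-N5 breaks, N5 and N1 leave as dinitrogen, and the ring opens to `C[C:3]#[N+:9][N-:2]CCC` in the propyl member and to `C[C:3]#[N+:9][N-:2]c1ccccc1Cl` in the 2-chlorophenyl member. N2 stays bonded to N9. The changed group therefore stands directly on a reacting atom, one end of a bond that breaks.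

That leaves some open questions. What does changing the group on that atom do to the barrier? Does the transition state differ at N2-N5, at C3-N1, or at both? Does the end of the step differ as well?

For the energies, the level is ωB97M-V/def2-TZVP//B3LYP-D3(BJ)/def2-SVP in the gas phase and the energies are given in electronic energy, unless something else is named; a barrier is counted from the minimum at the reactant end of the path. Turning to the barrier, from the 2-chlorophenyl member to the propyl member the barrier in electronic energy above the minimum at the reactant end of the path at ωB97M-V/def2-TZVP//B3LYP-D3(BJ)/def2-SVP in the gas phase goes up by 7.1 kcal/mol, from 44.7 kcal/mol to 51.8 kcal/mol.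

Now look at the two transition states, one bond at a time. Start with N2-N5, the bond at the atom that carries the changed group. In the optimised structures, N2-N5 at the transition state of the 2-chlorophenyl member, 2.19 Å, is longer than that bond at the transition state of the propyl member, 2.14 Å. Then comes C3-N1, the other bond that breaks, neither of whose atoms is bonded to N2. Here C3-N1 at the transition state of the 2-chlorophenyl member, 1.76 Å, is shorter than that bond at the transition state of the propyl member, 1.83 Å.

How far has each of these bonds come? Bond orders answer that, and the bond orders are of Wiberg's kind, in the IAO basis, at B3LYP-D3(BJ)/def2-SVP. In the calculation, the two members are about the same in the share of its change in bond order that C3-N1 has made and the share of its change in bond order that N2-N5 has made, all at the transition state. And where on the path do these saddle points sit? For this step, the transition state is late in both members.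

Next, look at where the step ends, with dinitrogen gone and the open product formed. Here the reaction energy in electronic energy between the minima at the two ends of the path at ωB97M-V/def2-TZVP//B3LYP-D3(BJ)/def2-SVP in the gas phase for the 2-chlorophenyl member, 18.1 kcal/mol, is lower than that for the propyl member, 27.5 kcal/mol.

Does the C3-N1 distance at the transition state go along with the barrier here?

In this pair the lower barrier in electronic energy above the minimum at the reactant end of the path at ωB97M-V/def2-TZVP//B3LYP-D3(BJ)/def2-SVP in the gas phase goes with the shorter C3-N1 distance at the transition state.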